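The forecaster could see two structures on the left of an arrow, two on the right, and the list of bonds that change. Energies, lengths and charges of the calculation stayed hidden from it. The drawing is this: `C[C:2](C)=[CH2:8].CN(N)[CH:4](C)[NH2:9]>>[H]/[N:9]=[C:4](\C)N(C)N.C[CH:2](C)[CH3:8]`. In this drawing, partner A is `C[CH:4]([NH2:9])N(C)N`, which bears H4, C4, H9 and N9, and partner B is `[CH2:8]=[C:2](C)C`, which bears C2 and C8. The rest can be read off the structures. C4 carries a methyl group and a nitrogen that bears a methyl group and an amino group. C2 carries two methyl groups, and C8 is a methylene end. C2-H4 and C8-H9 form; H4-C4 and H9-N9 break. C2-C8 drops to a single bond and C4-N9 gains double-bond character. The reacting atoms make a ring of six atoms at the transition state.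

Three things have to be known: how high the step is, how long the forming bonds are at its transition state, and how central that transition state is. The forecaster reasoned that breaking a carbon-hydrogen bond in a two-hydrogen transfer would be costly. It thought the lone pair of the neighbouring nitrogen would moderate that cost through conjugation with the forming carbon-nitrogen double bond. From these two influences the forecaster guessed its barrier. On the hydrogens, the forecaster reasoned that H9 would leave nitrogen proton-like and that H4 would leave carbon hydride-like. The proton-like transfer to the terminal carbon C8 should run ahead of the hydride-like transfer to the tertiary carbon C2. C8-H9 should therefore be the shorter of the two forming bonds, and C2-H4 should still be long. The forecaster judged the reaction roughly thermoneutral to mildly exothermic, and it concluded that the transition state would be central.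

A sceptic starts by asking what kind of point stands at the top of the path. The optimised structure has a single imaginary frequency of 1444i cm-1. The path has a single stage. What moves in that mode? The two motions at H4 come in as follows: H4-C4 makes up 36% of the stretching of the four forming and breaking bonds in the imaginary mode, and C2-H4 makes up 33% of the stretching of the four forming and breaking bonds in the imaginary mode. The two motions at H9 complete the account: C8-H9 makes up 18% of the stretching of the four forming and breaking bonds in the imaginary mode, and H9-N9 makes up 14% of the stretching of the four forming and breaking bonds in the imaginary mode.

How long is the forming bond at C2? The calculated geometry holds a C2-H4 distance of 1.33 Å at the transition state. The forecast of 1.55 Å for C2-H4 is 0.22 Å longer than the calculated value. And what stands at C8? In the same geometry there is a C8-H9 distance of 1.56 Å. The forecast of 1.38 Å for C8-H9 is 0.18 Å shorter than the calculated value. The two bonds that must break deserve the same check. At the carbon that gives up its hydrogen, the path starts with an H4-C4 distance of 1.12 Å at the reactant end of the path and comes to an H4-C4 distance of 1.42 Å at the transition state. At the nitrogen it starts with an H9-N9 distance of 1.02 Å at the reactant end of the path and comes to an H9-N9 distance of 1.17 Å at the transition state.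

Energies enter now, and their convention has to be stated: barriers are counted from the complex of the two partners; unless something else is named they are given in electronic energy, in the gas phase, at ωB97M-V/def2-TZVP//B3LYP-D3(BJ)/def2-SVP. The opening question is what the partners pay to reach this geometry and what their contact returns: the 40.4 kcal/mol of electronic energy to distort partner A, the 19.1 kcal/mol of electronic energy to distort partner B and the electronic interaction energy of -27.6 kcal/mol between them add up to the barrier of 31.9 kcal/mol in electronic energy above the separated molecules at B3LYP-D3(BJ)/def2-SVP in the gas phase. And the step from end to end? The calculation gives a -17.3 kcal/mol reaction energy in electronic energy between the minima at the two ends of the path at ωB97M-V/def2-TZVP//B3LYP-D3(BJ)/def2-SVP in the gas phase. At this level and between these minima, the reaction is more exothermic than the forecaster judged. How high is the step itself? Its climb comes out as a barrier of 45.7 kcal/mol in electronic energy above the complex of the two partners at ωB97M-V/def2-TZVP//B3LYP-D3(BJ)/def2-SVP in the gas phase. The blind forecast of 33.0 kcal/mol for the barrier in electronic energy above the complex of the two partners at ωB97M-V/def2-TZVP//B3LYP-D3(BJ)/def2-SVP in the gas phase lies 12.7 kcal/mol under the calculated value.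

Lengths alone leave open how much of each bond has changed, and that needs a definition: charges are IAO charges and bond orders are Wiberg bond orders in the IAO basis, at B3LYP-D3(BJ)/def2-SVP. Which pair of frontier orbitals stands closer? The gap from the HOMO of partner B to the LUMO of partner A at B3LYP-D3(BJ)/def2-SVP, 8.1 eV, is larger than the gap from the HOMO of partner A to the LUMO of partner B at B3LYP-D3(BJ)/def2-SVP, 6.4 eV. Which way does charge travel between the molecules? Partner A has given up 0.20 e of charge at the transition state, and partner B has taken up 0.20 e of charge at the transition state.

What remains is how far each bond has come. On the side of H4, H4-C4 has made 55% of its change in bond order at the transition state, and C2-H4 has made 54% of its change in bond order. On the side of H9, H9-N9 has made 32% of its change in bond order, and C8-H9 has made 32% of its change in bond order. The forecast that the transfer to C8 would run ahead, with C8-H9 the shorter forming bond, does not hold: the transfer to C2 leads. The two bonds between heavy atoms appear as C4-N9 with a bond order of 1.26 and C2-C8 with a bond order of 1.32. One figure gathers the four bonds that form and break: the four forming and breaking bonds have made 43% of their change in bond order on average. The blind forecast that the transition state would be central holds: the transition state is central.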